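A: In `O=[CH:8][CH2:6][C@H:2]1CO1>>C1O[C:2]1=[CH2:6].O=[CH2:8]`, how high is the barrier of this step, and what do I allow for on a next step of its kind?

B: The bonds to make and break are these: C8-H2 forms, C2-H2 breaks and C8-C6 breaks. A class here gathers steps in which the same bonds change; in this step a carbon-hydrogen bond forms, a carbon-carbon bond breaks, a carbon-hydrogen bond breaks and a carbon-carbon single bond becomes a double bond; its fellow members are steps that start from one molecule, from two public data sets, recomputed here. In the steps of one class the same bonds change and the same ones share an atom; the members have at most 10 non-hydrogen atoms.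

The reactant `O=[CH:8][CH2:6][C@H:2]1CO1` is one molecule that holds an oxirane ring of three atoms and an aldehyde group. C2 is the ring carbon that bears H2 and the side chain, and it is a stereocentre as drawn. The chain runs from C2 to the methylene carbon C6, which bears two hydrogens and links C2 to the aldehyde carbon C8. C8 carries a doubly bonded oxygen and one hydrogen of its own. H2 passes from C2 to C8, and C8 parts from C6. At the saddle point the reacting atoms C2, C6, C8 and H2 form a ring of four atoms. C6-C2 rises to a double bond, which gives `[CH2:6]=[C:2]1CO1`, a methylene oxirane: C2 now bears no hydrogen, and C6 is a methylene end. The other product, `[CH2:8]=O`, is formaldehyde, where C8 now bears the former H2 beside its own hydrogen.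

On geometries from B3LYP-D3(BJ)/def2-SVP throughout: electronic energies in the gas phase, with barriers from the minimum at the reactant end of the path. Between B3LYP-D3(BJ)/def2-SVP and ωB97M-V/def2-TZVP this step's barrier moves by +2.5 kcal/mol: from 81.5 kcal/mol to 84.0 kcal/mol. Of its class 309 steps are computed alike: for them that move has a median of +2.7 kcal/mol, and eight of ten lie between +0.1 kcal/mol and +5.4 kcal/mol: this step lies inside that span. Take the barrier at B3LYP-D3(BJ)/def2-SVP of a next step computed alike and add the median of its class; the barrier at ωB97M-V/def2-TZVP should lie within 2.7 kcal/mol of that: in the class itself that held for eight of ten or more of the steps. Left as it stands, this step's 81.5 kcal/mol at B3LYP-D3(BJ)/def2-SVP lies 2.5 kcal/mol from its barrier at ωB97M-V/def2-TZVP; the class's median added gives a sum of 84.2 kcal/mol, 0.2 kcal/mol away: within the allowance. This step is one of the 309 steps counted.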